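The question is which bonds change, and between which labelled atoms, in the step `CCOC(=O)[CH2:9][C:7](=[O:4])[N-:5][N+:8](C)(C)C>>CCOC(=O)[CH2:9][N:5]=[C:7]=[O:4].C[N:8](C)C`. The step drawn here, read from left to right, is a Curtius-type rearrangement of an N-acyl aminimide, the carbon group passing from the acyl carbon to nitrogen as the tertiary amine leaves. In the reactant `CCOC(=O)[CH2:9][C:7](=[O:4])[N-:5][N+:8](C)(C)C`, N8 bears three methyl groups and a positive formal charge, and its fourth bond runs to N5, which bears a negative formal charge. The molecule as a whole is neutral. N5 is also bonded to the acyl carbon C7, which carries the carbonyl oxygen O4. The remaining bond of C7 runs to the methylene carbon C9, and C9 bears an ethyl ester group. Three bonds are drawn as forming or breaking: C9-N5 forms, C9-C7 breaks and N5-N8 breaks. C7-N5 rises to a double bond. In the isocyanate `CCOC(=O)[CH2:9][N:5]=[C:7]=[O:4]`, C7 stands between N5 and O4 with a double bond to each, and N5 is bonded to the methylene carbon C9. N8 leaves with its three methyl groups as the neutral amine `CN(C)C`. A barrier is counted from the reactant at its lowest located minimum; barriers are told in electronic energy, at B3LYP-D3(BJ)/def2-SVP; the structures are the gas-phase ones throughout, and a solvent model is laid on them in single-point calculations. The barrier of this step is 41.4 kcal/mol in a conductor-like polarizable continuum model of acetonitrile, 41.0 kcal/mol in the SMD (solvation model based on density) continuum model of acetonitrile; that makes a shift of -0.4 kcal/mol. In the class as counted, 33 steps, the shift of the barrier has -0.3 kcal/mol as its median and -0.4 kcal/mol to -0.1 kcal/mol as the span of eight in ten; this step belongs to those counted and lies at the lower edge of that span. When a further step of the class is taken up, the barrier in the conductor-like model of acetonitrile less 0.3 kcal/mol serves as the estimate of the one in the SMD model of acetonitrile; the margin that goes with the estimate is 0.2 kcal/mol, the span's greatest distance from the median; that margin is on the change of model alone; with 0.2 kcal/mol of margin on 0.3 kcal/mol, eight cases of ten share the sign of the shift, while its size runs from -0.4 kcal/mol to -0.1 kcal/mol: which way is settled, how far is not. For the step at hand, 41.4 kcal/mol less 0.3 kcal/mol gives 41.1 kcal/mol; the calculation in the SMD model of acetonitrile gives 41.0 kcal/mol; the gap, 0.1 kcal/mol, lies inside the margin; without the 0.3 kcal/mol of the rule the gap is 0.4 kcal/mol.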